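In `C[O:6][C:1][CH3:9]>>C[O:6][CH:1]=[CH2:9]`, the bond to be made is H9-C1 and the bond to be broken is H9-C9. As drawn, from left to right, this step is a 1,2-shift of hydrogen in a singlet carbene. The reactant, `C[O:6][C:1][CH3:9]`, is a carbene: its divalent carbon C1 bears no hydrogen and has two neighbours, the oxygen O6 of a methoxy group and the methyl carbon C9. H9 is one of the three hydrogens on C9. The product, `C[O:6][CH:1]=[CH2:9]`, is methyl vinyl ether. Reactant and product contain the same atoms, so they are isomers. C9-C1, a single bond in the reactant, rises to a double bond in the product. C1 there has three neighbours, O6, C9 and the former H9, and H9 is its one hydrogen. C9 keeps two hydrogens and is the methylene end of the vinyl group. One set of geometries, optimised at B3LYP-D3(BJ)/def2-SVP, serves both levels; the comparison is of electronic energies in the gas phase; each reaction energy is taken between the reactant and the product, each at its lowest located minimum. From B3LYP-D3(BJ)/def2-SVP to B3LYP-D3(BJ)/def2-TZVP this step's reaction energy goes from -50.0 kcal/mol to -48.4 kcal/mol: the reaction energy shifts by +1.6 kcal/mol. Among the 117 steps counted for this class, the median shift is +1.5 kcal/mol and eight of ten fall between +0.7 kcal/mol and +2.2 kcal/mol; among those counted, this step lies inside that span. For a further step of this class, the class's rule gives that step's reaction energy at B3LYP-D3(BJ)/def2-TZVP as the one at B3LYP-D3(BJ)/def2-SVP plus 1.5 kcal/mol; 0.8 kcal/mol is the margin, as far as that span reaches from the median; it is the shift's spread that the margin measures: how near either level comes to the true value is another matter. For this step the rule yields -50.0 kcal/mol plus 1.5 kcal/mol, that is -48.5 kcal/mol; the calculation at B3LYP-D3(BJ)/def2-TZVP has -48.4 kcal/mol, 0.1 kcal/mol away, inside the margin.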